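In nitrous oxide, `[N-:9]=[N+:3]=[O:6]`, the central nitrogen N3 stands between two different chain ends, the terminal nitrogen N9 and the oxygen O6. In the alkyne `c1cc([C:5]#[CH:8])ccn1`, the triple bond links C5 and C8. C5 is bonded to the pyridine ring at the position opposite the ring nitrogen, and C8 bears one hydrogen. The chain thus has two distinct ends and the alkyne has one substituted and one unsubstituted carbon, so two orientations of addition are possible. Each joins the ends of the three-atom chain to the two alkyne carbons and closes a five-membered ring.

The substituted carbon at nitrogen path, `[N-:9]=[N+:3]=[O:6].c1cc([C:5]#[CH:8])ccn1>>c1cc(-[c:5]2[n:9][n:3][o:6][cH:8]2)ccn1`, forms N9-C5 and O6-C8, and its product is `c1cc(-c2conn2)ccn1`. The substituted carbon at oxygen path, `[N-:9]=[N+:3]=[O:6].c1cc([C:5]#[CH:8])ccn1>>c1cc(-[c:5]2[o:6][n:3][n:9][cH:8]2)ccn1`, exchanges the pairs: O6-C5 and N9-C8 form, and the product is `c1cc(-[c:5]2[cH:8][n:9][n:3][o:6]2)ccn1`. Both products keep the chain O6, N3, N9 inside the ring, and C5 and C8 stay bonded to each other.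

The forecaster reasoned that nitrous oxide would react through a low-lying empty orbital concentrated on N9. It reasoned that O6 would be the poorer partner for bond formation. The forecaster argued that the pyridyl ring would delocalize density away from C5, and that the filled orbital of the alkyne would be larger on C8. The best orbital match should then pair N9 with C8 and leave O6 to close onto C5. The forecaster thought that the small oxygen would also stand next to the pyridyl-bearing carbon at less cost than a nitrogen would. The forecaster expected that the substituted carbon at oxygen path would have the lower barrier.

Energies are given in electronic energy at ωB97M-V/def2-TZVP//B3LYP-D3(BJ)/def2-SVP in the gas phase, unless something else is named, and a barrier is counted from the separated molecules. On the barriers, the blind forecast that the substituted carbon at oxygen path would have the lower barrier does not hold: the barrier in electronic energy above the separated molecules at ωB97M-V/def2-TZVP//B3LYP-D3(BJ)/def2-SVP in the gas phase on the substituted carbon at oxygen path, 29.1 kcal/mol, and that on the substituted carbon at nitrogen path, 29.8 kcal/mol, are about the same. Set side by side, the barrier in electronic energy above the separated molecules at ωB97M-V/def2-TZVP//B3LYP-D3(BJ)/def2-SVP in the gas phase of the substituted carbon at nitrogen path and that of the substituted carbon at oxygen path lie 0.7 kcal/mol apart, which counts as about the same. The substituted carbon at oxygen path and the substituted carbon at nitrogen path lie too close to name a winner.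

Both saddle points share one shape: the reacting atoms form a ring of five atoms. For the progress of the bonds and for the charges, the bond orders are of Wiberg's kind, in the IAO basis and the charges are IAO charges, at B3LYP-D3(BJ)/def2-SVP. Along the reaction coordinate, the transition state is early in both paths. The two paths are about the same in the mean share of their change in bond order that the two forming bonds have made and the charge on N9, all at the transition state.

The paths part on the balance between the two new bonds. The synchronicity at the transition state of the substituted carbon at nitrogen path, 0.92, is larger than that at the transition state of the substituted carbon at oxygen path, 0.81. At the transition state of the substituted carbon at nitrogen path, N9-C5 and O6-C8 are about equally far along.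

The charges on the oxygen and the two alkyne carbons give the second contrast. One path shows -0.28 e on O6 at the transition state of the substituted carbon at oxygen path, 0.02 e on C5 and -0.19 e on C8. The other shows -0.26 e on O6 at the transition state of the substituted carbon at nitrogen path, -0.15 e on C8 and -0.03 e on C5.

Beyond the saddle points lie the two ring products. For these, the reaction energy in electronic energy between the separate, relaxed molecules of the two sides at ωB97M-V/def2-TZVP//B3LYP-D3(BJ)/def2-SVP in the gas phase on the substituted carbon at oxygen path, -45.6 kcal/mol, and that on the substituted carbon at nitrogen path, -45.2 kcal/mol, are about the same. The two transition states also carry a second pair of barriers: the barrier in electronic energy above the separated molecules at B3LYP-D3(BJ)/def2-SVP in the gas phase on the substituted carbon at nitrogen path, 24.6 kcal/mol, is higher than that on the substituted carbon at oxygen path, 23.5 kcal/mol.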